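Which bonds have to be made and broken, and between which labelled atoms, in `O=[CH:1][CH:5](O)[CH:3]=[O:8]>>O=[CH:1][O:8]/[CH:3]=[CH:5]/O`? This step is classed by the bonds that change in it: a carbon-oxygen bond forms, a carbon-carbon bond breaks, a carbon-carbon single bond becomes a double bond and a carbon-oxygen double bond becomes a single bond; the other members are steps that start from one molecule, taken from two public data sets and computed anew, that share this pattern. Membership goes by the changing bonds and by which of them share an atom, not by what else the molecule bears; the largest member has 10 non-hydrogen atoms. The bond to be made is C1-O8 and the bond to be broken is C5-C1. Reactant and product are neutral, open-chain isomers. The reactant is a dialdehyde with a chain of three carbons. C5 is the middle carbon of that chain: it carries one hydroxyl group and one hydrogen, and it is bonded to both aldehyde carbons, C1 and C3. C1 carries one hydrogen and a doubly bonded oxygen that has no label. C3 carries one hydrogen and the doubly bonded O8. In the reactant C5-C1 and C5-C3 are both single bonds, and C1 and O8 stand on different aldehyde groups, with C5 and C3 between them. Two further changes belong to the C3 end of the chain: C5-C3 rises to a double bond and C3-O8 drops to a single bond. At the saddle point C1, C5, C3 and O8 form a ring of four atoms. The product is a formate ester: O8 now links C1 to C3, and the new double bond C5-C3 joins C3, bearing O8 and one hydrogen, to C5, bearing the hydroxyl group and one hydrogen. In this class one molecule passes through the saddle point; level, geometries and harmonic frequencies: B3LYP-D3(BJ)/def2-SVP; an ideal gas, 298.15 K, 1 atm; barriers count from the minimum at the reactant end of the path. The Gibbs free energy of activation is the electronic barrier plus the changes in zero-point energy and thermal enthalpy, plus the entropy term, which is minus the temperature times the change in entropy. This step's barrier is 42.6 kcal/mol in electronic energy and 43.8 kcal/mol in free energy: a correction of +1.2 kcal/mol. Among 244 steps of this class the correction runs from -3.2 kcal/mol to -0.4 kcal/mol in four cases of five, with -1.8 kcal/mol as its median; the step told here lies over that range. For a further step of the class: its electronic barrier less 1.8 kcal/mol, margin 1.4 kcal/mol: enough in at least four of five counted steps. Applied here the rule yields 40.8 kcal/mol, the calculation 43.8 kcal/mol; that leaves 3.0 kcal/mol, which is outside the margin.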